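Start with the ring of six reacting atoms at the saddle point of this step, `C[C:9](=[CH2:6])[C:2](Cl)=[CH2:1].FC(F)[CH:4]=[O:8]>>C[C:9]1=[C:2](Cl)[CH2:1][C@@H:4](C(F)F)[O:8][CH2:6]1`: you walk round it as C1, C2, C9, C6, O8 and C4. The step drawn here, read from left to right, is a hetero-Diels-Alder reaction of a diene with a heterodienophile. What do the drawn structures tell you? The diene `[CH2:6]=[C:9](C)[C:2](=[CH2:1])Cl` carries a chlorine atom on C2 and a methyl group on C9, and the heterodienophile `[O:8]=[CH:4]C(F)F` carries a difluoromethyl group on C4. Which bonds change? Two new bonds form, C1-C4 and C6-O8. C1-C2 drops to a single bond, C9-C6 drops to a single bond, and C4-O8 drops to a single bond, while C2-C9 rises to a double bond. The product `C[C:9]1=[C:2](Cl)[CH2:1][C@@H:4](C(F)F)[O:8][CH2:6]1` holds a ring of six atoms with one oxygen in it, and the chlorine atom stays on C2. The saddle point is endo, with difluoromethyl as the reference group.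

Where do the structures come from? The saddle point and the minima on both sides were optimised at B3LYP-D3(BJ)/def2-SVP, and each other level you meet below is a single point on those structures. That leaves you with open questions. How high is the barrier at the level of the optimisation? What is the reaction energy there? And how far do those numbers differ at the other levels?

The setting, unless another is named: electronic energy, B3LYP-D3(BJ)/def2-SVP, the gas phase, with a barrier measured from the separated molecules. Here the calculation has a barrier of 11.9 kcal/mol above the separated molecules, in electronic energy at B3LYP-D3(BJ)/def2-SVP in the gas phase. For the two sides of the reaction it gives a -37.2 kcal/mol reaction energy between the separate, relaxed molecules of the two sides, in electronic energy at B3LYP-D3(BJ)/def2-SVP in the gas phase.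

Now change the basis set alone. What comes out for the barrier? You get a barrier of 11.8 kcal/mol above the separated molecules, in electronic energy at B3LYP-D3(BJ)/6-31G(d)//B3LYP-D3(BJ)/def2-SVP in the gas phase. The two sides stand at a -37.0 kcal/mol reaction energy between the separate, relaxed molecules of the two sides, in electronic energy at B3LYP-D3(BJ)/6-31G(d)//B3LYP-D3(BJ)/def2-SVP in the gas phase. In electronic energy in the gas phase, the change from B3LYP-D3(BJ)/def2-SVP to B3LYP-D3(BJ)/6-31G(d)//B3LYP-D3(BJ)/def2-SVP moves the barrier, counted from the separated molecules, by 0.1 kcal/mol: the two values count as about the same.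

Keep that functional and take another basis set. How high is the barrier now? This single point brings a barrier of 16.5 kcal/mol above the separated molecules, in electronic energy at B3LYP-D3(BJ)/def2-TZVP//B3LYP-D3(BJ)/def2-SVP in the gas phase. Between the two sides you find a -29.2 kcal/mol reaction energy between the separate, relaxed molecules of the two sides, in electronic energy at B3LYP-D3(BJ)/def2-TZVP//B3LYP-D3(BJ)/def2-SVP in the gas phase. In electronic energy in the gas phase, the change from B3LYP-D3(BJ)/def2-SVP to B3LYP-D3(BJ)/def2-TZVP//B3LYP-D3(BJ)/def2-SVP raises the barrier, counted from the separated molecules, by 4.6 kcal/mol.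

Last, change the functional and return to the basis set of the optimisation. What do you see there? This single point has a barrier of 15.9 kcal/mol above the separated molecules, in electronic energy at ωB97X-D/def2-SVP//B3LYP-D3(BJ)/def2-SVP in the gas phase. For the two sides it gives a -42.6 kcal/mol reaction energy between the separate, relaxed molecules of the two sides, in electronic energy at ωB97X-D/def2-SVP//B3LYP-D3(BJ)/def2-SVP in the gas phase. In electronic energy in the gas phase, the change from B3LYP-D3(BJ)/def2-SVP to ωB97X-D/def2-SVP//B3LYP-D3(BJ)/def2-SVP raises the barrier, counted from the separated molecules, by 4.0 kcal/mol.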